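Start with what sits at the reacting atoms in `C/[N:9]=[N+:7](\C)[N-:2]C(=O)CC#N.[CH:5]#[CH:8]>>C[N:9]1[N:7](C)[N:2](C(=O)CC#N)[CH:8]=[CH:5]1`: a methyl group on N9, a second methyl group on N7, and an acyl group on N2, with one hydrogen each on C5 and C8. The step drawn here, read from left to right, is a 1,3-dipolar cycloaddition of an azimine to an alkyne. The azimine is an open chain of three nitrogens, N9, N7 and N2, with N7 in the middle. N9 and N7 are joined by a drawn double bond, N7 and N2 by a drawn single bond. N7 carries the formal plus charge and N2 the formal minus charge. The acyl group on N2 is a carbonyl group whose carbon carries a methylene group, and that methylene group carries a cyano group. As drawn, the carbonyl group and the cyano group stay intact from left to right. The alkyne carries nothing but hydrogen: C5 and C8 are joined by a triple bond. The two ends of the nitrogen chain are the atoms that meet the alkyne. N9 bonds to C5 and N2 bonds to C8, so two new bonds form, one at each end of the chain, and both go to carbon. N7, in the middle, takes no new bond to the alkyne. On the nitrogen side, N9-N7 drops to a single bond. On the carbon side, C5-C8 is drawn as a double bond on the right. The product, `C[N:9]1[CH:5]=[CH:8][N:2](C(=O)CC#N)[N:7]1C`, is a five-membered ring of N9, N7, N2, C8 and C5 that carries no formal charges; N9 and N7 each keep their methyl group, N2 keeps its acyl group, and C5 and C8 keep their hydrogens. Both barriers are electronic energies in the gas phase, counted from the separated molecules, on geometries from B3LYP-D3(BJ)/def2-SVP. The barrier of this step: 6.4 kcal/mol at B3LYP-D3(BJ)/def2-SVP; 10.4 kcal/mol at B3LYP-D3(BJ)/def2-TZVP; the move, +4.0 kcal/mol. Its class, 255 steps computed alike, has a median of +5.2 kcal/mol for that change, with eight of ten from +3.7 kcal/mol to +6.3 kcal/mol: this step lies inside that span. The barrier at B3LYP-D3(BJ)/def2-SVP with the class's median added came within 1.5 kcal/mol of the barrier at B3LYP-D3(BJ)/def2-TZVP in eight of ten or more of these steps: allow for as much on a next step of the class. For this step the sum is 11.6 kcal/mol and the barrier at B3LYP-D3(BJ)/def2-TZVP 10.4 kcal/mol: 1.2 kcal/mol apart, within the allowance.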